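`COC(=O)Oc1ccc(-[c:9]2[n:1][s:8][c:3](=O)[o:4]2)s1`

Notes to self on this ring. C9 carries a thiophene ring, and that thiophene carries a methyl carbonate group on another of its carbons. C9 is also bonded to N1 and O4, N1 goes on to S8, and S8 and O4 both sit on C3, which carries the exocyclic carbonyl oxygen. The heterocycle is a five-membered ring. The whole step as drawn: `COC(=O)Oc1ccc(-[c:9]2[n:1][s:8][c:3](=O)[o:4]2)s1>>COC(=O)Oc1ccc([C:9]#[N+:1][S-:8])s1.O=[C:3]=[O:4]`. As drawn, from left to right, this step is a loss of carbon dioxide from a 1,3,4-oxathiazol-2-one to a nitrile sulfide. Two bonds break, C9-O4 and S8-C3. On the right C9-N1 is drawn as a triple bond, C3-O4 as a double bond inside carbon dioxide, and N1 and S8 carry opposite formal charges. Neither the carbonate nor the thiophene is touched as drawn.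

From these structures the forecaster reasoned that S8-C3 would give way first. The forecaster argued that a bond from sulfur to a carbonyl carbon would be weaker than a carbon-oxygen bond, and that the carbonyl at C3 would already want to become linear. C9-O4 should lag, since it would have partial double-bond character inside the ring. The thiophene ring should conjugate with the emerging triple bond, and that should lower the barrier somewhat. The forecaster judged that the barrier would be of the kind that ring fragmentations needing heat demand. A nitrile sulfide should still be a high-energy species, so the transition state should lie past the midpoint. The forecaster expected one stage with no intermediate, since nothing could be trapped once S8-C3 had gone.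

Now the path itself. The level is B3LYP-D3(BJ)/def2-SVP in the gas phase and the energies are given in electronic energy, unless something else is named; a barrier is counted from the minimum at the reactant end of the path. By bond order is meant the Wiberg bond order in the IAO basis, by charge the IAO charge.

Where does the transition state lie? The transition state lies at 48% of the stretch of the path in which the bonds change. The bonds to watch are C9-O4 and S8-C3: 49% into the stretch of the path in which the bonds change, the electronic energy at B3LYP-D3(BJ)/def2-SVP in the gas phase stands at 33.5 kcal/mol above the minimum at the reactant end of the path; C9-O4 is 2.06 Å long (bond order 0.25), S8-C3 is 2.18 Å long (0.53). C9-O4 is further along than S8-C3 at the transition state. The blind forecast that the transition state would be late holds: the two breaking bonds have made 61% of their change in bond order at the transition state, on average: by that measure (under 40% early, over 60% late) it is late; where it lies on the way, in per cent of the stretch, is another measure.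

Do C9-O4 and S8-C3 change together or one after the other? The blind forecast that S8-C3 would change before C9-O4 along the path does not hold: along the path S8-C3 lags behind C9-O4. Bond by bond, C9-O4 reaches half of its change at 32% of the stretch of the path in which the bonds change, and S8-C3 reaches half of its change at 49% of that stretch. And the shape of the whole profile? The blind forecast that the path would run in one stage holds: along the path the bonds change in one stage.

The height of the climb comes out as a barrier in electronic energy above the minimum at the reactant end of the path at ωB97M-V/def2-TZVP//B3LYP-D3(BJ)/def2-SVP in the gas phase that comes to 41.2 kcal/mol. Beside it stands a barrier in electronic energy above the minimum at the reactant end of the path at B3LYP-D3(BJ)/def2-SVP in the gas phase that comes to 33.5 kcal/mol. The blind forecast of 32.0 kcal/mol for the barrier in electronic energy above the minimum at the reactant end of the path at B3LYP-D3(BJ)/def2-SVP in the gas phase lies 1.5 kcal/mol under the calculated value and counts as a hit.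

Then return to C9-O4 and S8-C3: 100% into the stretch of the path in which the bonds change, the electronic energy at B3LYP-D3(BJ)/def2-SVP in the gas phase stands at 18.6 kcal/mol above the minimum at the reactant end of the path; C9-O4 is 2.50 Å long (bond order 0.02), S8-C3 is 2.71 Å long (0.10). At 100% of that stretch the path is not yet at its end: the energy there lies 10.8 kcal/mol above the minimum at the product end of the path. The step has a 7.8 kcal/mol reaction energy in electronic energy between the minima at the two ends of the path at B3LYP-D3(BJ)/def2-SVP in the gas phase. B3LYP-D3(BJ)/def2-SVP puts this step's reaction energy too low: on the same geometries ωB97M-V/def2-TZVP gives +17.7 kcal/mol.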